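`OCC[CH:1]1[CH2:3][O:8][CH2:4]1`

Which bonds have to be broken, and which have to gain order? Find C1-C3, O8-C4, C1-C4 and C3-O8 in `OCC[CH:1]1[CH2:3][O:8][CH2:4]1>>[O:8]=[CH2:3].OCC[CH:1]=[CH2:4]`. The steps classed with this one are steps that start from one molecule, taken from two public data sets and computed anew; they share one pattern of bonds with it: a carbon-carbon bond breaks, a carbon-oxygen bond breaks, a carbon-carbon single bond becomes a double bond and a carbon-oxygen single bond becomes a double bond. Of a structure only the changing bonds, and which of them have an atom in common, decide on membership; 9 non-hydrogen atoms is the largest member's size. What do you start from? You start from one molecule, an oxetane: a four-membered ring in which O8 links the two methylene carbons C3 and C4, and both of these are bonded to C1. What sits on C1? It bears one hydrogen and a hydroxyethyl chain, two carbons long and ending in a hydroxyl group. C1 is the only ring atom with a substituent, and the hydroxyl oxygen stands outside the ring. Now look at the two bonds that break, C1-C3 and O8-C4. Do they share an atom? They share none: they are opposite edges of the ring, and the ring comes apart into two molecules. What is new in each? C3-O8 rises to a double bond, which gives you formaldehyde, with O8 as its carbonyl oxygen. C1-C4 rises to a double bond, which gives you a terminal alkene: C4 is its methylene end, and C1 is its other alkene carbon, bearing the hydroxyethyl chain. Both barriers are electronic energies in the gas phase, counted from the minimum at the reactant end of the path, on geometries from B3LYP-D3(BJ)/def2-SVP. At B3LYP/def2-SVP this step's barrier is 67.8 kcal/mol, at B3LYP-D3(BJ)/def2-SVP 67.3 kcal/mol: a move by -0.5 kcal/mol. Over 99 steps of the class, computed alike, that change has a median of -0.5 kcal/mol; its middle eight tenths run from -0.8 kcal/mol to -0.2 kcal/mol: this step lies inside that span. What carries over to a next step computed alike is the barrier at B3LYP/def2-SVP plus the class's median, with an allowance of 0.3 kcal/mol, as an estimate of the barrier at B3LYP-D3(BJ)/def2-SVP: the sum lay that near in eight of ten or more of the steps counted. If nothing is added, this step's barrier at B3LYP/def2-SVP is 0.5 kcal/mol off the one at B3LYP-D3(BJ)/def2-SVP; adding the median gives 67.3 kcal/mol and leaves 0.0 kcal/mol: within the allowance. This step is one of the 99 steps counted.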